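Let us take this case slowly, and start with what you can read straight off the drawings. The first molecule is `COC(=O)[C:6](C#N)=[N+:8]=[N-:2]`. Its carbon C6 carries a methyl ester group and a cyano group, and it is joined to N8, which bears a formal positive charge; N8 in turn is joined to the terminal N2, which bears a formal negative charge. The second molecule is `COC[C:7]#[CH:5]`. It has a triple bond between C7 and C5. What sits on these two carbons? C5 carries only a hydrogen, while C7 carries a methylene group that leads on to a methoxy group.

Now look at the product, `COC[C:7]1=[CH:5][N:2]=[N:8][C@:6]1(C#N)C(=O)OC`. You see a five-membered ring made of C7, C5, N2, N8 and C6. Which bonds are new? C6-C7 forms, and N2-C5 forms. In the drawing, C6-N8 drops to a single bond, and C7-C5 drops to a double bond. C6 keeps its ester group and its cyano group and now has four different neighbours, so it is a stereocentre.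

That leaves you with questions that no drawing settles. How high is the barrier? Where along the path does the transition state lie? And how many stages does the path have?

Two conventions come in here. On the energies: what follows is electronic energy at B3LYP-D3(BJ)/def2-SVP in the gas phase wherever nothing else is named, with each barrier counted from the complex of the two partners. On the bonds: by bond order is meant the Wiberg bond order in the IAO basis, by charge the IAO charge.

Walk the path from the reactant end and watch the two gaps, from C6 to C7 and from N2 to C5. Where is the top? In the calculation the transition state lies at 36% of the stretch of the path in which the bonds change, and judged by how far the bond changes have come, the transition state is early. What do the reacting atoms look like there? They form a ring of five atoms, and at 36% of the stretch of the path in which the bonds change the electronic energy at B3LYP-D3(BJ)/def2-SVP in the gas phase is 21.7 kcal/mol above the complex of the two partners, with C6-C7 at 2.31 Å (bond order 0.26), N2-C5 at 2.09 Å (0.36).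

So how high is the top? The path's own answer is a barrier of 21.7 kcal/mol in electronic energy above the complex of the two partners at B3LYP-D3(BJ)/def2-SVP in the gas phase. With energies recomputed on the same geometries, you get a barrier of 25.3 kcal/mol in electronic energy above the complex of the two partners at ωB97M-V/def2-TZVP//B3LYP-D3(BJ)/def2-SVP in the gas phase.

Is there any halt on the way beyond the top? For the path as a whole, the path runs in one stage. You can also ask of each new bond where its change reaches the midpoint: C6-C7 is half changed at 54% of the stretch of the path in which the bonds change, and N2-C5 is half changed at 50% of that stretch.

Now go on to the product end and look again at the same two distances, and at the energy counted from the same zero. Close to the end of the stretch, at 96% of the stretch of the path in which the bonds change the electronic energy at B3LYP-D3(BJ)/def2-SVP in the gas phase is 21.7 kcal/mol below the complex of the two partners, with C6-C7 at 1.66 Å (bond order 0.89), N2-C5 at 1.49 Å (1.04).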